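What the forecaster could see was the drawing and the list of changing bonds; what it could not see was any number of the calculation. The drawing is `C1[C@@H]2C[C@@H]3O[C@]1(C[C@@H](C3)c1c2cccc1)[N:3](CCC[CH2:9][Br:1])C>>[C@@]12([N+:3]3([CH2:9]CCC3)C)C[C@H]3c4ccccc4[C@H](C[C@H](C3)O2)C1.[Br-:1]`. In the reactant, N3 carries a methyl group, a cage carbon and a chain of four carbons. The chain ends in C9, which bears Br1. The cage carbon on N3 also carries the ring oxygen. Bond N3-C9 forms and C9-Br1 breaks. The product holds a five-membered ring around a positively charged nitrogen, and bromide stands apart from it as an anion. The reaction is a cyclisation in which an amine expels bromide from its own chain.

From these structures the forecaster reasoned that a neutral molecule must develop into a separated cation and anion in the gas phase. It thought that this separation would make the transition state late, with much of the charge transfer complete. The forecaster expected the short tether to bend the angle at C9 away from ideal backside geometry. That bend should add to the barrier. The forecaster judged the tertiary nitrogen fairly electron rich. The neighbouring ring oxygen should withdraw electron density and slightly lower the nucleophilicity of the nitrogen. Bromide should help as a good leaving group with a weak bond to carbon. The forecaster argued that departing bromide could sit close to the developing ammonium centre. The forecaster inferred one value for the barrier from this balance. The forecaster pictured C9-Br1 stretched beyond its normal length. The forecaster reasoned that N3-C9 should be fairly short from the late character, and it thought the ring constraint would lengthen that bond slightly.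

OrbMol v2 (a neural network potential) gave the geometries and energies. For the energies, the zero is the path's first minimum, in gas-phase electronic energy. The ring closure has a barrier of 24.8 kcal/mol. The blind guess of 23.0 kcal/mol for the barrier turned out 1.8 kcal/mol too low. The step as a whole carries a 5.8 kcal/mol reaction energy, between the path's two minima, the products staying together as an ion pair. The barrier comes from one initial conformer.

The geometry comes next, and with it the state of the two bonds. For this question, the bond orders are Wiberg values, computed with GFN2-xTB. The saddle point has a bond order of 0.50 for C9-Br1 at the saddle point and a bond order of 0.37 for N3-C9. The bond to bromine has C9-Br1 measuring 1.96 Å at the path's start and a C9-Br1 distance of 2.56 Å at the saddle point. The forecast of 2.52 Å for C9-Br1 was 0.04 Å too short. For the new bond, the optimised structures have N3-C9 at 1.54 Å at the product end and an N3-C9 distance of 1.99 Å in the transition state. The guess of 2.05 Å for N3-C9 lay 0.06 Å too long. The potential stands in for ωB97M-V/def2-TZVPD. The uphill reaction energy belongs to the gas phase. A polar solvent stabilises the ammonium and bromide ions, and there such a ring closure runs downhill.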